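I begin with the drawing: `COc1cccc(/[CH:2]=[CH:6]\[CH2:4][N:5]=[N+:3]=[N-:9])c1>>COc1cccc([C@H:2]([CH:6]=[CH2:4])[N:9]=[N+:3]=[N-:5])c1` On the left, C2 carries a benzene ring with a methoxy group on it. C2 is double-bonded to C6. C6 is joined to the methylene carbon C4, and C4 holds the azide through N5. The far end of that azide is N9. On the right, the azide stands on C2, now through N9, and C6 and C4 make up a vinyl group. So I can fix the changes. N9-C2 forms. N5-C4 breaks. C4-C6 rises to a double bond. C6-C2 drops to a single bond.

As drawn, from left to right, this step is a [3,3]-sigmatropic shift of an allylic azide (Winstein rearrangement).

Now I settle what the energies stand on. The saddle point and the minima on both sides were optimised at B3LYP-D3(BJ)/def2-SVP. Every other level is a single point on those geometries. I have four questions. How high is the saddle point at the level of its own geometry? What does each other level give for it? What does each level give for the two ends of the step? And by how much does each other barrier differ from the first one?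

The level here is B3LYP-D3(BJ)/def2-SVP in the gas phase and the kind of energy electronic energy, save where another is named; a barrier is measured from the reactant at its lowest located minimum. I start there, and the calculation gives a barrier of 26.9 kcal/mol at B3LYP-D3(BJ)/def2-SVP in the gas phase, in electronic energy, above the reactant at its lowest located minimum. The first single point brings a barrier of 27.7 kcal/mol at PBE0-D3(BJ)/def2-TZVP//B3LYP-D3(BJ)/def2-SVP in the gas phase, in electronic energy, above the reactant at its lowest located minimum. The second single point brings a barrier of 29.0 kcal/mol at ωB97M-V/def2-TZVP//B3LYP-D3(BJ)/def2-SVP in the gas phase, in electronic energy, above the reactant at its lowest located minimum.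

I turn to the two ends of the step, the allyl azide with the azide on C4 and the one with the azide on C2. Computed for this pair, the starting figure is a 2.4 kcal/mol reaction energy at B3LYP-D3(BJ)/def2-SVP in the gas phase, in electronic energy, between the reactant and the product, each at its lowest located minimum. The first single point yields a 1.9 kcal/mol reaction energy at PBE0-D3(BJ)/def2-TZVP//B3LYP-D3(BJ)/def2-SVP in the gas phase, in electronic energy, between the reactant and the product, each at its lowest located minimum. The second yields a 0.4 kcal/mol reaction energy at ωB97M-V/def2-TZVP//B3LYP-D3(BJ)/def2-SVP in the gas phase, in electronic energy, between the reactant and the product, each at its lowest located minimum.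

That leaves the shifts of the barrier, and I keep the same order. Set against B3LYP-D3(BJ)/def2-SVP, PBE0-D3(BJ)/def2-TZVP//B3LYP-D3(BJ)/def2-SVP moves the barrier, counted from the reactant at its lowest located minimum, by 0.8 kcal/mol, which counts as about the same, both in electronic energy in the gas phase. I move on to the remaining single point. Set against B3LYP-D3(BJ)/def2-SVP, ωB97M-V/def2-TZVP//B3LYP-D3(BJ)/def2-SVP raises the barrier, counted from the reactant at its lowest located minimum, by 2.1 kcal/mol, both in electronic energy in the gas phase.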